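Notes to self: start with what sits on the reacting atoms as drawn in `C/[N:7]=[N+:8](\C)[N-:2]c1ccccc1Cl.Cl[C:1]#[CH:6]>>C[N:7]1[N:8](C)[N:2](c2ccccc2Cl)[CH:6]=[C:1]1Cl`. The step drawn here, read from left to right, is a 1,3-dipolar cycloaddition of an azimine to an alkyne.

The azimine `C/[N:7]=[N+:8](\C)[N-:2]c1ccccc1Cl` is an open chain of three nitrogens, N7, N8 and N2. N7 carries a methyl group and is drawn with a double bond to N8. N8, the middle atom of the chain, carries the second methyl group and the formal plus charge, and a single bond joins it to N2. N2 carries the formal minus charge and a phenyl ring, and that ring has a chlorine on the carbon next to the one attached to N2. The two methyl groups therefore stand on neighbouring nitrogens, and the chlorophenyl group stands alone at the other end of the chain.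

The alkyne `[CH:6]#[C:1]Cl` has two carbons joined by a triple bond: C1 carries a chlorine and C6 a hydrogen. The two ends of the nitrogen chain pair with the two alkyne carbons: N7 with C1, N2 with C6. This puts the chlorine-bearing carbon on the methyl-bearing end of the chain and the hydrogen-bearing carbon on the aryl-bearing end.

Two bonds form, N7-C1 and N2-C6. N7-N8 drops to a single bond, and C1-C6 drops to a double bond. What is new in `C[N:7]1[C:1](Cl)=[CH:6][N:2](c2ccccc2Cl)[N:8]1C` is a five-membered ring of three nitrogens and two carbons. Its one double bond lies between C1 and C6, and each ring nitrogen is neutral, with three single bonds.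

Geometries from B3LYP-D3(BJ)/def2-SVP; on them electronic energies in the gas phase, barriers from the separated molecules. 17.9 kcal/mol at B3LYP-D3(BJ)/def2-SVP, 21.6 kcal/mol at ωB97M-V/def2-TZVP: this step's barrier moves by +3.7 kcal/mol between the two. Its class, 255 steps computed alike, has a median of +6.0 kcal/mol for that change, with eight of ten from +3.8 kcal/mol to +7.3 kcal/mol: this step lies under the lower end of that span. For a next step of this class computed alike: add the class's median to the barrier at B3LYP-D3(BJ)/def2-SVP and allow for 2.2 kcal/mol: so near the sum came to the barrier at ωB97M-V/def2-TZVP in eight of ten or more of these steps. This step's own sum, 23.9 kcal/mol, misses its barrier at ωB97M-V/def2-TZVP by 2.3 kcal/mol: more than the allowance.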